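Which bonds have to be made and broken in `CO[C:7]([CH:9]=[CH2:2])=[CH2:5].N#C[C:8]#[C:3]C#N>>CO[C:7]1=[CH:9][CH2:2][C:8](C#N)=[C:3](C#N)[CH2:5]1`? As drawn, from left to right, this step is a Diels-Alder reaction with an alkyne as the dienophile. Two bonds form, C2-C8 and C5-C3, and none breaks.

Now take the two molecules one at a time. What is the one on the left? It is `[CH2:2]=[CH:9][C:7](=[CH2:5])OC`, a diene whose four carbons run in the chain C2, C9, C7, C5. C2 and C5 are its two methylene ends, C9 carries one hydrogen, and C7 carries a methoxy group. The oxygen substituent therefore stands on an inner carbon of the diene, with C5 on one side and C9 on the other.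

And the one on the right? It is `N#C[C:8]#[C:3]C#N`, an alkyne whose two carbons are C8 and C3. Each of them bears a cyano group, and neither bears a hydrogen. You can read the pairing straight from the labels: the end C2 bonds to C8, and the end C5 bonds to C3.

What happens to the bonds already in place? C2-C9 drops to a single bond, and so does C7-C5. C9-C7 rises to a double bond. C8-C3 drops from a triple bond to a double bond. At the saddle point the reacting atoms C2, C9, C7, C5, C3 and C8 form a ring of six atoms.

What does the product `CO[C:7]1=[CH:9][CH2:2][C:8](C#N)=[C:3](C#N)[CH2:5]1` have that the two starting molecules lack? A ring of six carbons, closed by the two new bonds. In that ring C7 still bears the methoxy group, C8 and C3 each still bear a cyano group, and C2 and C5 are methylene carbons between the two ring double bonds.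

Barriers from the separated molecules, in electronic energy, in the gas phase, on geometries optimised at B3LYP-D3(BJ)/def2-SVP. Between B3LYP-D3(BJ)/def2-SVP and ωB97M-V/def2-TZVP this step's barrier moves by +5.5 kcal/mol: from 10.1 kcal/mol to 15.6 kcal/mol. The 78 steps of its class computed alike show +5.5 kcal/mol in the median for that change, eight of ten between +3.9 kcal/mol and +7.8 kcal/mol: this step lies inside that span. What to allow for on a next step of this class computed alike: 2.3 kcal/mol around the barrier at B3LYP-D3(BJ)/def2-SVP with the class's median added, as in eight of ten or more of these steps. Tried on this step: 15.6 kcal/mol expected, 15.6 kcal/mol found at ωB97M-V/def2-TZVP: off by 0.0 kcal/mol, inside the allowance.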